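`CC[C:3](C(=[OH+])[C:6](Cl)=[CH2:2])=[CH2:8]`

The bonds to reckon with are C2-C8, C2-C6 and C3-C8, in `CC[C:3](C(=[OH+])[C:6](Cl)=[CH2:2])=[CH2:8]>>CC[C:3]1=C(O)[C+:6](Cl)[CH2:2][CH2:8]1`. The step drawn here, read from left to right, is a Nazarov cyclisation.

The reactant is an open chain of five carbons with a charged oxygen on the middle one. Take the chain from one end. C8 is a methylene end, doubly bonded to C3. C3 carries an ethyl group and is joined by a single bond to the middle carbon. That middle carbon is doubly bonded to an oxygen, and the oxygen bears a hydrogen and the formal positive charge. On its other side the middle carbon is singly bonded to C6. C6 carries a chlorine and is doubly bonded to C2, the second methylene end. The molecule therefore has two carbon-carbon double bonds, one on each side of the middle carbon, and each of them ends in a methylene.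

The two methylene ends, C2 and C8, are the atoms to join. C2-C8 forms, and this new bond closes a five-membered ring of carbons: C2, C6, the middle carbon, C3 and C8. C2-C6 drops to a single bond. C3-C8 drops to a single bond. As drawn, no pair of bonded atoms comes apart anywhere in the molecule.

In the product, C2 and C8 are ring methylenes. A double bond stands between C3, still with its ethyl group, and the middle carbon, which now bears a hydroxyl group. The formal positive charge stands on C6, beside its chlorine.

Counted from the reactant at its lowest located minimum; in this class one molecule passes through the saddle point; all at B3LYP-D3(BJ)/def2-SVP in the gas phase, the geometries and harmonic frequencies too. Vibrations keep half a quantum each even at absolute zero: the zero-point energy; its change on the way to the saddle point goes into the barrier. The barrier goes from 12.7 kcal/mol in electronic energy to 12.0 kcal/mol with zero-point energy: by -0.7 kcal/mol. In the 133 reactions counted for this class the median correction is -0.8 kcal/mol, four in five from -1.0 kcal/mol to -0.5 kcal/mol. Among these reactions a correction of -0.8 kcal/mol brought the electronic barrier to the one with zero-point energy, within a margin of 0.3 kcal/mol, in at least four cases in five. 12.7 kcal/mol less 0.8 kcal/mol leaves 11.9 kcal/mol; computed: 12.0 kcal/mol; the gap, 0.1 kcal/mol, lies inside the margin.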